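Start with the bonds at stake in `CC(C)(C)/[N:4]=[C:6](C)/[CH:9]=[C:1](/C)[CH3:8]>>CC(C)(C)[NH:4]/[C:6](C)=[CH:9]\[C:1](C)=[CH2:8]`: H8-N4 forms and H8-C8 breaks. The hydrogen leaves C8 and ends up on N4, and the skeleton has to rearrange around it. C8-C1 rises to a double bond and C1-C9 drops to a single bond. C9-C6 rises to a double bond and C6-N4 drops to a single bond. The step drawn here, read from left to right, is a [1,5] sigmatropic shift of hydrogen from a methyl group, cis to the imine carbon and facing the lone pair of nitrogen, to the nitrogen of a 1-azadiene, giving a dienamine.

Anyone planning around this step wants one figure: how high is the climb to the top? The same saddle point can be quoted in several ways, though. Which way is meant when somebody hands me a barrier, and how far apart do the ways lie? From which starting point is the count made?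

To begin with, the level is ωB97M-V/def2-TZVP//B3LYP-D3(BJ)/def2-SVP in the gas phase, the energies are given in electronic energy and a barrier is counted from the reactant at its lowest located minimum, unless something else is named. On that footing the step needs a barrier that comes to 27.1 kcal/mol in electronic energy above the reactant at its lowest located minimum at ωB97M-V/def2-TZVP//B3LYP-D3(BJ)/def2-SVP in the gas phase.

Now for the other kinds of energy, one at a time. With zero-point energy counted, the step carries a barrier that comes to 24.5 kcal/mol in electronic energy with zero-point energy above the reactant at its lowest located minimum at ωB97M-V/def2-TZVP//B3LYP-D3(BJ)/def2-SVP in the gas phase.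

The enthalpy of activation is the heat that has to go into the molecule, at constant pressure, to bring it from the reactant to the saddle point. For this step the calculation has a barrier that comes to 23.8 kcal/mol in enthalpy above the reactant at its lowest located minimum at ωB97M-V/def2-TZVP//B3LYP-D3(BJ)/def2-SVP in the gas phase.

Free energy brings the next entry, a barrier that comes to 26.1 kcal/mol in free energy (harmonic, 1 atm) above the reactant at its lowest located minimum at ωB97M-V/def2-TZVP//B3LYP-D3(BJ)/def2-SVP in the gas phase. A different treatment of the low modes leaves me with a barrier that comes to 25.4 kcal/mol in free energy (low modes after Grimme, 1 atm) above the reactant at its lowest located minimum at ωB97M-V/def2-TZVP//B3LYP-D3(BJ)/def2-SVP in the gas phase.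

Then comes the standard state. The harmonic figure on the new basis is a barrier that comes to 26.1 kcal/mol in free energy (harmonic, 1 M) above the reactant at its lowest located minimum at ωB97M-V/def2-TZVP//B3LYP-D3(BJ)/def2-SVP in the gas phase. The low-mode figure on that basis is a barrier that comes to 25.4 kcal/mol in free energy (low modes after Grimme, 1 M) above the reactant at its lowest located minimum at ωB97M-V/def2-TZVP//B3LYP-D3(BJ)/def2-SVP in the gas phase.

What about the starting point? Only one molecule reacts here, and there are no partners to keep apart. The zero can still be the reactant at its lowest located minimum, as so far, or the minimum from which the path itself sets out. The second choice gives a barrier that comes to 27.1 kcal/mol in electronic energy above the minimum at the reactant end of the path at ωB97M-V/def2-TZVP//B3LYP-D3(BJ)/def2-SVP in the gas phase.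

Where does the step lead, and where does the dienamine `C=C(C)/C=C(/C)NC(C)(C)C` lie relative to the start? The step has a reaction energy that comes to 0.4 kcal/mol in electronic energy between the minima at the two ends of the path at B3LYP-D3(BJ)/def2-SVP in the gas phase. It also has a reaction energy that comes to 0.8 kcal/mol in electronic energy between the minima at the two ends of the path at ωB97M-V/def2-TZVP//B3LYP-D3(BJ)/def2-SVP in the gas phase.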